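What could the forecaster see? It had the drawn reaction, `c1c(ccc(C2=NN([C@H](C2)c2[c:7]([Cl:4])nc(n2C)CCCC)C(C)=O)c1)OC.[c:2]1([O-:9])ccc(F)cc1>>c1[c:2](ccc(F)c1)[O:9][c:7]1nc(n(c1[C@@H]1N(N=C(C1)c1ccc(cc1)OC)C(=O)C)C)CCCC.[Cl-:4]`, with its labels and the bonds that change, and it had no computed number. The drawing shows an attack of an anionic nucleophile on a halogen-bearing aromatic carbon. Read off the drawing, C7 is a carbon of a five-membered ring with two nitrogens, and it bears Cl4. O9 carries the negative charge of the 4-fluorophenoxide and is bonded to C2. C7-O9 forms and C7-Cl4 breaks.

How hard is that exchange? The drawing alone gives no height. The forecaster reasoned that the ring would be a poor acceptor. It thought the methylated nitrogen and the butyl group would make the ring electron-rich. It expected real help only from the neighbouring ring nitrogen, which could take up negative charge. The forecaster assumed that the saturated carbon of the second ring would pass on only a mild inductive pull. The forecaster pictured a single transition state with at most a very shallow intermediate. It judged the phenoxide to be a delocalised and fairly weak nucleophile. It reasoned that the ion-dipole contacts between the partners would have to be partly given up. The forecaster also reasoned that a ring resisting charge would need chloride to depart as the oxygen bonded. From this it guessed one figure for the barrier and one length for each of the two changing bonds.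

To test these guesses, the height of the barrier and both lengths at the saddle point have to be known. Both energies and geometries stem from OrbMol v2, a neural network potential. Gas-phase free energy (298 K and 1 atm, low modes after Grimme) is meant, measured from the partners' complex.

What is the balance between the two sides? The calculation shows a reaction energy of -13.5 kcal/mol between the path's two minima, with the products together as one complex. And how high is the climb itself? The computed answer is a barrier that comes to 37.2 kcal/mol. The blind guess of 28.0 kcal/mol for the barrier lies 9.2 kcal/mol under the calculated value. Just one starting conformer and arrangement of the partners was followed.

A height says nothing about the structure at the saddle point, so the structure has to be examined. The charges and the Wiberg bond orders were taken from GFN2-xTB. Has charge moved between the two partners? The 4-fluorophenoxide has given up electron density at the transition state, and the substrate has taken up electron density at the transition state. What, then, is the state of the bonds around O9 and C7? The computed structure has C7-O9 with a bond order of 0.56 at the transition state, C7-Cl4 with a bond order of 0.79 and C2-O9 with a bond order of 1.18.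

Bond orders are one measure, and lengths are another. What are the distances for the bond to chlorine? The computed structures show a C7-Cl4 separation of 1.73 Å at the reactant end of the path and C7-Cl4 at 1.87 Å at the saddle. The forecast of 2.15 Å for C7-Cl4 is 0.28 Å longer than the calculated value.

The bond to oxygen remains to be examined. The computed structures show C7-O9 measuring 1.36 Å in the path's last minimum and C7-O9 at 1.70 Å at the saddle. The forecast of 1.83 Å for C7-O9 is 0.13 Å longer than the calculated value. The potential imitates ωB97M-V with def2-TZVPD. To agree with DFT on like steps, the energy of the saddle point was lowered by three tenths of a kcal/mol.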